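On seeing `[H]/N=[CH:3]\[C:6](=N/[H])[CH:5](O)[CH:1]=O` and its two fragments `N=[C:6]=[CH:5]O` and `[H]/N=[CH:3]\[CH:1]=O`, the forecaster thought of a four-centre fragmentation. As drawn, C3 is bonded to C6, C6 to C5, and C5 to C1. In the step C6-C3 breaks, C5-C1 breaks and C1-C3 forms, so that C3 and C1 leave as one molecule while C5 and C6 stay joined in the other. The reacting atoms C1, C5, C6 and C3 close a ring of four at the transition state.

The forecaster reasoned that a migration of a carbon atom through so tight a ring would pass over a high-lying saddle point. It reasoned that the imine and aldehyde groups on C3 and C1 would offer no help to the new bond, because both carbons were thought to be electrophilic. The hydroxyl group on C5 and the nitrogen on C6 were expected to temper the cost somewhat through conjugation in the products. The forecaster judged the cumulated fragment to be high in energy, and it concluded that the transition state should therefore look like the products. The departing C6-C3 bond was expected to be well stretched at that point, and the arriving C1-C3 contact was expected to stand at a comparable distance.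

The geometry comes before the energy. At the start of the path the optimised structure has C6-C3 measuring 1.51 Å at the reactant end of the path, and at the saddle point the same bond appears as C6-C3 measuring 2.13 Å at the transition state. The forecast of 2.00 Å for C6-C3 was 0.13 Å too short, which counts as a hit. The new contact is found as C1-C3 measuring 1.73 Å, on its way to C1-C3 measuring 1.49 Å at the product end of the path. On this distance, the blind forecast of 2.05 Å for C1-C3 at the transition state was 0.32 Å too long. The remaining bond of the ring shows C5-C1 measuring 1.53 Å at the reactant end of the path and C5-C1 measuring 1.59 Å at the transition state.

How the motion at the saddle point is shared among these bonds can be read from the vibrational analysis, which yields a single imaginary frequency of 684i cm-1. Within that mode, C1-C3 makes up 50% of the stretching of the three forming and breaking bonds in the imaginary mode, C6-C3 makes up 45% of the stretching of the three forming and breaking bonds in the imaginary mode, and C5-C1 makes up 5% of the stretching of the three forming and breaking bonds in the imaginary mode.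

Lengths alone leave open how far each bond has changed, and here bond orders are Wiberg bond orders in the IAO basis and charges are IAO charges, at B3LYP-D3(BJ)/def2-SVP. By this count C6-C3 has covered 74% of the way to its product bond order at the transition state, and C1-C3 has covered 65% of the way to its product bond order. For the second breaking bond, C5-C1 has covered 11% of the way to its product bond order. Accordingly, along the path C5-C1 lags behind C6-C3, and along the path C1-C3 changes before C5-C1. The calculation also reports that on average the three forming and breaking bonds stand at 50% of their change in bond order at the transition state. As to where the saddle point lies, the blind forecast that the transition state would be late does not hold: this is a central transition state.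

There remains the height of the saddle point. For what follows, unless something else is named, an energy here is an electronic energy at ωB97M-V/def2-TZVP on geometries from B3LYP-D3(BJ)/def2-SVP in the gas phase, and a barrier is counted from the minimum at the reactant end of the path. The products lie at a 34.7 kcal/mol reaction energy in electronic energy between the minima at the two ends of the path at ωB97M-V/def2-TZVP//B3LYP-D3(BJ)/def2-SVP in the gas phase. Two other functionals applied to the same geometries return a 78.7 kcal/mol barrier in electronic energy above the minimum at the reactant end of the path at B3LYP-D3(BJ)/def2-SVP in the gas phase and an 81.9 kcal/mol barrier in electronic energy above the minimum at the reactant end of the path at M06-2X/def2-TZVP//B3LYP-D3(BJ)/def2-SVP in the gas phase. The reference treatment arrives at an 82.2 kcal/mol barrier in electronic energy above the minimum at the reactant end of the path at ωB97M-V/def2-TZVP//B3LYP-D3(BJ)/def2-SVP in the gas phase. Against that value, the blind forecast of 58.0 kcal/mol for the barrier in electronic energy above the minimum at the reactant end of the path at ωB97M-V/def2-TZVP//B3LYP-D3(BJ)/def2-SVP in the gas phase was 24.2 kcal/mol too low.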